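On seeing `N#Cc1cccc([CH:3]=[O+:4][BH3-:8])c1>>N#Cc1cccc([CH2:3][O:4][BH2:8])c1`, the forecaster thought that boron on O4 would make that oxygen cationic and C3 electrophilic. The step drawn here, read from left to right, is a hydride shift from boron to carbon in the Lewis adduct of a borane and a carbonyl compound. As drawn, B8 is bonded to O4 and carries H8, and C3 is the carbonyl carbon on an aryl ring with a cyano group meta to it. H8 has to leave B8 and reach C3: the H8-C3 bond forms, the B8-H8 bond breaks, and C3-O4 drops to a single bond.

Three things have to be known about this step: how high its barrier stands, how long the two changing bonds to H8 are at the transition state, and what that transition state looks like. The forecaster expected the meta cyano group to make C3 still more electron-poor and so to lower the barrier. It reasoned that conjugation with the aryl ring would slightly stabilise the reactant and hold the barrier above that of a simple aliphatic aldehyde. From these effects the forecaster inferred a figure for the barrier. For the geometry the forecaster pictured a hydrogen moving between two atoms of similar size. It expected B8-H8 to be stretched at the transition state and H8-C3 to be still long there. A strongly exothermic step would push the transition state toward the reactant side. The forecaster argued that the short migration distance would keep it near the midpoint, and it concluded that the transition state would be central.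

Each of these claims needs its number, and any energy needs its terms. Here they are: energies are given in electronic energy at ωB97M-V/def2-TZVP//B3LYP-D3(BJ)/def2-SVP in the gas phase, unless something else is named, and a barrier is counted from the minimum at the reactant end of the path. How high, then, is the climb? The calculation gives a barrier of 13.3 kcal/mol in electronic energy above the minimum at the reactant end of the path at ωB97M-V/def2-TZVP//B3LYP-D3(BJ)/def2-SVP in the gas phase. The blind forecast of 12.0 kcal/mol for the barrier in electronic energy above the minimum at the reactant end of the path at ωB97M-V/def2-TZVP//B3LYP-D3(BJ)/def2-SVP in the gas phase was 1.3 kcal/mol too low, which counts as a hit. And what does the whole step give back? The step comes with a reaction energy in electronic energy between the minima at the two ends of the path at ωB97M-V/def2-TZVP//B3LYP-D3(BJ)/def2-SVP in the gas phase that comes to -36.6 kcal/mol.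

A saddle point deserves trust once its vibration has been checked, so what does that vibration look like? The optimised structure has a single imaginary frequency of 259i cm-1. Of the stretching of the two forming and breaking bonds in the imaginary mode, H8-C3 makes up 98%, and of the stretching of the two forming and breaking bonds in the imaginary mode, B8-H8 makes up 2%.

Where, at that point, does the migrating hydrogen stand relative to its new partner? The saddle point has H8-C3 measuring 2.03 Å at the transition state. The forecast of 1.43 Å for H8-C3 was 0.60 Å too short. For scale, the path ends with H8-C3 measuring 1.10 Å at the product end of the path. What of the bond that has to break? The path opens with B8-H8 measuring 1.22 Å at the reactant end of the path, and the saddle point has B8-H8 measuring 1.25 Å at the transition state. The forecast of 1.40 Å for B8-H8 was 0.15 Å too long.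

Lengths are one measure; bond orders and charges are another, and their terms need fixing too: charges are IAO charges and bond orders are Wiberg bond orders in the IAO basis, at B3LYP-D3(BJ)/def2-SVP. Does the hydrogen carry a different charge on its way up? The computed values are a charge of -0.05 e on H8 at the reactant end of the path and a charge of -0.01 e on H8 at the transition state. Is there any pause along the way? Along the path the bonds change in one stage.

What remains is the look of the transition state, and for that the bond orders must be read one by one. The two bonds to H8 appear as H8-C3 with a bond order of 0.08 at the transition state and B8-H8 with a bond order of 0.84. Around the oxygen stand C3-O4 with a bond order of 1.44 and B8-O4 with a bond order of 0.59. How far has each changing bond to H8 come? H8-C3 has made 9% of its change in bond order, and B8-H8 has made 14% of its change in bond order. The two forming and breaking bonds have made 11% of their change in bond order on average. The blind forecast that the transition state would be central does not hold: the transition state is early.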